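I start with what is drawn. One partner is `C/[CH:8]=[CH:2]\[CH:7]=[O:9]`. C8 carries a methyl group and is double-bonded to C2. C2 is joined to C7, and C7 is the aldehyde carbon, double-bonded to O9. The other partner is `C=[CH:4]O`. C4 carries a hydroxyl group, a double bond to a methylene end, and the hydrogen H4. The product is `C=[C:4](O)[CH:8](C)/[CH:2]=[CH:7]\[OH:9]`.

I list the changes. C8-C4 forms. O9-H4 forms. C4-H4 breaks. In the chain between, C7-O9 drops to a single bond, C7-C2 rises to a double bond, and C8-C2 drops to a single bond. The methylene double bond on C4 and its hydroxyl group are drawn the same on both sides. I count the reacting atoms round: C4, H4, O9, C7, C2, C8. At the transition state they form a ring of six atoms.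

Now my questions. Where on the path does the transition state lie? Do the three bonds at C4, H4, O9 and C8 change in one go or in separate stages? How high is the barrier?

I fix my conventions and then walk. For the bookkeeping, by bond order is meant the Wiberg bond order in the IAO basis, by charge the IAO charge. For the energies, energies are given in electronic energy at B3LYP-D3(BJ)/def2-SVP in the gas phase, unless something else is named, and a barrier is counted from the complex of the two partners.

I begin near the reactant end. I look at three things there: the gap between the two carbons, the distance from H4 to the oxygen, and the grip of C4 on its hydrogen. The calculation finds that at 24% of the stretch of the path in which the bonds change the electronic energy at B3LYP-D3(BJ)/def2-SVP in the gas phase is 26.8 kcal/mol above the complex of the two partners, with C8-C4 at 2.35 Å (bond order 0.11), O9-H4 at 1.66 Å (0.09), C4-H4 at 1.10 Å (0.82).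

That is one snapshot. Next I want the saddle point itself. On its place, the transition state comes at 57% of the stretch of the path in which the bonds change. By the bonds, judged by how far the bond changes have come, the transition state is central.

Which of the changes has come further there? I take the pairs that the calculation settles. For the carbon pair and the breaking bond, C8-C4 and C4-H4 are about equally far along at the transition state. For the two bonds to the hydrogen, C4-H4 and O9-H4 are about equally far along at the transition state.

I also want the midpoint of each bond change. In the computed path C4-H4 is half changed at 58% of the stretch of the path in which the bonds change. Then the two new bonds: C8-C4 is half changed at 59% of that stretch, and O9-H4 is half changed at 59% of that stretch.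

The question of stages has its own answer: along the path the bonds change in one stage.

I move on, past the saddle point. The thing to look at now is where H4 sits between C4 and O9, and what the carbon gap has become. On the product side, at 74% of the stretch of the path in which the bonds change the electronic energy at B3LYP-D3(BJ)/def2-SVP in the gas phase is 28.8 kcal/mol above the complex of the two partners, with C8-C4 at 1.92 Å (bond order 0.73), O9-H4 at 1.01 Å (0.71), C4-H4 at 1.66 Å (0.14).

The last question is the height. The path's own top gives a barrier in electronic energy above the complex of the two partners at B3LYP-D3(BJ)/def2-SVP in the gas phase that comes to 42.1 kcal/mol. On the same geometries the second method yields a barrier in electronic energy above the complex of the two partners at ωB97M-V/def2-TZVP//B3LYP-D3(BJ)/def2-SVP in the gas phase that comes to 46.4 kcal/mol.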